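`n1[n:9][c:4]([NH:2][C:7](=[O:1])[c:5]2[n:6]c(cc(CC)[cH:8]2)-c2ccccc2)n[nH]1`

At the centre of this molecule sits a pyridine ring. It carries a phenyl ring on the carbon bonded to N6 and an ethyl group on the carbon bonded to C8. C5, the ring carbon between N6 and C8, holds carbonyl carbon C7. From there an amide link runs through N2, which keeps H2, to C4, the carbon of a tetrazole ring. That tetrazole has its own hydrogen on a ring nitrogen, and N9 is one of the two nitrogens bonded to C4.

`n1[n:9][c:4]([NH:2][C:7](=[O:1])[c:5]2[n:6]c(cc(CC)[cH:8]2)-c2ccccc2)n[nH]1`

The moving part is C7-N2, the bond between the carbonyl carbon and the amide nitrogen. The step is a rotation about the carbon-nitrogen bond of an N-aryl amide. The pyridine stays on the carbonyl side of that bond, and the tetrazole and H2 swing around it on the nitrogen side. The neural network potential OrbMol v2 gave both geometries and energies.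

The forecaster was given a note on the starting form, the drawing and the kind of step, and no number. It reasoned that turning about C7-N2 would break the amide resonance, at the usual cost for a secondary aryl amide. It took the start to be especially stable in the gas phase, with H2 held toward pyridine nitrogen N6 in a hydrogen-bonded contact, and it saw only one blemish there, a lone-pair clash between O1 and the nearest tetrazole nitrogen. At the transition state it pictured that contact broken or badly bent, which pushed its barrier up. It let the electron-poor tetrazole offset part of the cost, as that ring already pulled on the N2 lone pair and could take it up once freed, while the electron-poor pyridyl acyl side worked the other way. For the end it charged the lost contact, the penalty of that amide geometry and crowding between the tetrazole and the pyridine edge, and it credited some turning about C5-C7, a weak contact between the hydrogen on C8 and N9, and relief from the clash between O1 and N9. It pictured C7-N2 at the saddle as almost a single bond.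

Barriers start from the starting minimum, in gas-phase electronic energy. The computation returns a 14.5 kcal/mol barrier. The path began from one initial conformer. The guess for the barrier, 19.0 kcal/mol, lay 4.5 kcal/mol too high. The end lies 4.8 kcal/mol above the start, which leaves 9.7 kcal/mol for the reverse step. On end minus start the forecaster named 8.5 kcal/mol, which is 3.7 kcal/mol too high.

Now for the shape, beginning at the amide itself. C7-N2 passes from 1.37 Å through 1.45 Å at the saddle to 1.38 Å. The forecast of 1.44 Å for the axis at the transition state ended up 0.01 Å too short. C7-O1 is 1.21 Å at the start, 1.19 Å in the transition structure and 1.21 Å at the end.

Next come the groups on the nitrogen. At the start C4 stands on the side of O1, and at the end H2 does. At the saddle point the torsion angle O1-C7-N2-H2 comes to 117°; it is about 175° at the start and about 10° at the end. The torsion angle O1-C7-N2-C4 reads -118° in the transition state, against about 0° at the start and about -165° at the end. At the transition state both groups on N2 lean away from O1, one on each face of the carbonyl plane. The total of the bond angles around N2 is 360° at the start, about 335° at the saddle point and 360° at the end. Only one of the two ways over the top was calculated. At the start the contact H2···N6 is 2.2 Å, at the transition state 2.7 Å, at the end 3.8 Å.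

Finally, look outward to the ring links. C5-C7 turns as well on the way: at the saddle point the twist about C5-C7 (zero when flat) comes to about 10°; it is about 5° at the start and about 35° at the end. N2-C4 turns as well on the way: the twist about N2-C4 (zero when flat) reads about 30° at the transition state, against about 15° at the start and about 40° at the end. OrbMol v2 mimics ωB97M-V/def2-TZVPD.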